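Study notes, the step as drawn: `C1([C@H](c2cccc(c2)Cl)C([C@:4](OCC(F)(F)F)([NH2+:7]CCC)[O-:5])=CNC=1)C(OC/C=C/c1ccccc1)=O.c1ccc[c:2](=[O:8])[nH:11]1>>C(C)C[NH:7][C@:4](OCC(F)(F)F)([OH:5])C1[C@H](C(C(OC/C=C/c2ccccc2)=O)=CNC=1)c1cccc(Cl)c1.[OH:8][c:2]1[n:11]cccc1`.

First look: the forecaster pictured the pyridone as a partner working with both edges. Its ring nitrogen N11 would give H11 to the oxyanion O5, and its carbonyl oxygen O8 would take H7 from the ammonium nitrogen N7. The forecaster judged the separated charges on atoms bonded to the same carbon to be a poor resting state in the gas phase. It expected O5 to remain a very strong base despite the trifluoroethoxy group on C4. Neutralising the charge should release a great deal of energy. The reactants were expected to be held by two strong contacts, N11-H11 to O5 and N7-H7 to O8, so the hydrogens should need little reorganisation. The forecaster expected the barrier to reflect mostly the loss of that tight binding.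

For the two hydrogens, the forecaster judged the oxyanion to be the strongest driving partner. H11 should therefore move first, and H7 should come afterwards. It expected H11 to sit slightly closer to O5 than to N11 and N11-H11 to be clearly stretched.

Now the calculation. What happens here is a proton relay through 2-pyridone which converts a zwitterionic tetrahedral adduct into the neutral form. In the drawing, C4 carries the negative O5, the positive N7, the trifluoroethoxy oxygen and a carbon of the six-membered ring. The drawing has two bonds forming, O5-H11 and H7-O8, and two breaking, N7-H7 and N11-H11. On the pyridone side, O8-C2 falls to a single bond.

Numbers mean gas-phase electronic energy, counted from the path's first minimum; in that minimum the molecules lie together as one complex. The neural network potential OrbMol v2 yielded both energies and geometries.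

The energy balance of the step is a -2.5 kcal/mol reaction energy, from start to end of the path, where the products remain together as one complex. At this level, and counted from complex to complex, the step releases less energy than the forecaster expected. For the climb, the computation finds a barrier of 5.7 kcal/mol, and the blind forecast of 3.0 kcal/mol for the barrier ended up 2.7 kcal/mol too low. One arrangement and conformer of the partners was followed, and a lower one may exist.

Geometry comes next, beginning with H7. The reactants show an N7-H7 separation of 1.05 Å at the start of the path. At the transition state the computed structure shows N7-H7 at 1.12 Å in the transition structure and H7-O8 at 1.44 Å in the transition state. The product side gives an H7-O8 separation of 0.99 Å at the product end.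

GFN2-xTB yielded the bond orders, of Wiberg's kind. Around H7, the transition state shows an N7-H7 bond order of 0.66 at the saddle and an H7-O8 bond order of 0.22. The two bonds between heavy atoms come with a C4-O5 bond order of 1.11 and an O8-C2 bond order of 1.37.

Now H11, on the pyridone nitrogen in the reactants, where the computed structure has an N11-H11 separation of 1.05 Å at the reactant end. The saddle point has N11-H11 of length 1.36 Å at the saddle point; the forecast of 1.30 Å for N11-H11 lay 0.06 Å too short. The bond orders around this hydrogen at the saddle point are an N11-H11 bond order of 0.36 and an O5-H11 bond order of 0.51. The new bond on the adduct side stands in the product with O5-H11 at 0.99 Å at the product end of the path. Its computed geometry at the saddle point has O5-H11 at 1.15 Å in the transition structure; the forecast of 1.20 Å for O5-H11 proved 0.05 Å too long. The potential aims to copy ωB97M-V in def2-TZVPD. To match DFT on similar steps, the energy of the saddle point was lowered by three tenths of a kcal/mol. Electronic energies include no zero-point energy, while a hydrogen moves in this step.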